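`C[Se@:9]([CH2:7][C:6](c1c(F)c(F)c(F)c(F)c1F)=[CH2:2])=[O:1]`

C2-O1 is the bond to form in `C[Se@:9]([CH2:7][C:6](c1c(F)c(F)c(F)c(F)c1F)=[CH2:2])=[O:1]>>C[Se:9][O:1][CH2:2][C:6](c1c(F)c(F)c(F)c(F)c1F)=[CH2:7]`. C7-Se9 is the bond to break. The step drawn here, read from left to right, is a [2,3]-sigmatropic rearrangement of an allylic sulfoxide or selenoxide (the Mislow-Evans type). The reactant is a selenoxide whose selenium atom, Se9, carries three groups as drawn: a methyl group, the oxygen O1 through a double bond, and the methylene carbon C7. The drawing gives this selenium centre a defined configuration. C7 is joined to C6, an alkene carbon that bears a pentafluorophenyl ring and is doubly bonded to the terminal methylene carbon C2. O1 and C2 stand at the two ends of an open chain of five atoms, running through Se9, C7 and C6. At the saddle point these reacting atoms form a ring of five atoms. C2-O1 is the new bond that joins the ends of the chain, and C7-Se9 is lost in the same step. C2-C6 drops to a single bond, C6-C7 rises to a double bond, and Se9-O1 drops to a single bond. In the product, O1 links Se9 to C2; C7 is the terminal methylene carbon of the alkene, and Se9 bears the methyl group and O1, with no configuration drawn at selenium. Barriers from the reactant at its lowest located minimum, in electronic energy, in the gas phase, on geometries optimised at B3LYP-D3(BJ)/def2-SVP. The barrier of this step: 10.3 kcal/mol at B3LYP-D3(BJ)/def2-SVP; 13.3 kcal/mol at B3LYP-D3(BJ)/def2-TZVP; the move, +3.0 kcal/mol. Of its class 115 steps are computed alike: for them that move has a median of +5.9 kcal/mol, and eight of ten lie between +2.4 kcal/mol and +7.3 kcal/mol: this step lies inside that span. A next step of this class computed alike: its barrier at B3LYP-D3(BJ)/def2-SVP plus the class's median, give or take 3.5 kcal/mol, is what to expect at B3LYP-D3(BJ)/def2-TZVP: it held in eight of ten or more of these steps. This step's own barriers, 10.3 kcal/mol at B3LYP-D3(BJ)/def2-SVP and 13.3 kcal/mol at B3LYP-D3(BJ)/def2-TZVP, differ by 3.0 kcal/mol; with the median added the sum reads 16.2 kcal/mol and misses by 2.9 kcal/mol: within the allowance. The 115 steps counted do not include this step.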